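The cyclobutyl member: `C=C/[CH:5]=[CH:4]\[CH:9]=[CH:3]/[CH2:2]C1CCC1>>C=C[CH2:5]/[CH:4]=[CH:9]\[CH:3]=[CH:2]\C1CCC1`. The dimethylcarbamoyl member: `C=C/[CH:5]=[CH:4]\[CH:9]=[CH:3]/[CH2:2]C(=O)N(C)C>>C=C[CH2:5]/[CH:4]=[CH:9]\[CH:3]=[CH:2]\C(=O)N(C)C`.

The pair shown is made of two reactions of a single class: each time, from left to right as drawn, a [1,5]-sigmatropic hydrogen shift.

The single change between the two structures is the group on C2: the cyclobutyl member has a four-membered carbon ring there, joined through one ring carbon, and the dimethylcarbamoyl member has a carbonyl carbon bearing a nitrogen with two methyl groups. On the left-hand side of each reaction stands an open chain of seven carbons with three double bonds, and C2 is a saturated carbon holding H2 and the group. On the right-hand side stands a chain of the same seven carbons, again with three double bonds, and now C5 is the saturated carbon, holding the former H2. The right-hand side has the H2-C5 bond, which the left-hand side lacks, and the H2-C2 bond is gone. C2-C3 rises to a double bond and C4-C9 rises to a double bond. C3-C9 drops to a single bond and C4-C5 drops to a single bond. On each side the group is bonded directly to C2, itself an atom whose bonds change.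

What is compared throughout is the electronic reaction energy in the gas phase; either member's reaction energy is a difference between the reactant and the product, each at its lowest located minimum: right-hand side less left-hand side; the structures of reactants and products were optimised once, at B3LYP-D3(BJ)/def2-SVP, and both levels use them; lower means further towards the negative; at 1.0 kcal/mol or less apart, two reaction energies are too close to call. At B3LYP-D3(BJ)/def2-SVP the cyclobutyl member shows a reaction energy of 4.9 kcal/mol, the dimethylcarbamoyl member one of 3.7 kcal/mol; the difference comes to 1.2 kcal/mol, and the lower value belongs to the dimethylcarbamoyl member. The cyclobutyl member has a reaction energy of 4.1 kcal/mol at B3LYP-D3(BJ)/def2-TZVP, the dimethylcarbamoyl member one of 3.0 kcal/mol: the dimethylcarbamoyl member is lower in reaction energy by 1.1 kcal/mol. Subtracting the cyclobutyl member's reaction energy from the dimethylcarbamoyl member's gives the energy of a formal exchange: the dimethylcarbamoyl member's reaction forwards, the cyclobutyl member's backwards. Putting B3LYP-D3(BJ)/def2-TZVP in place of B3LYP-D3(BJ)/def2-SVP shifts the cyclobutyl member's reaction energy by -0.8 kcal/mol and the dimethylcarbamoyl member's by -0.7 kcal/mol; the difference reads -1.2 kcal/mol at B3LYP-D3(BJ)/def2-SVP and -1.1 kcal/mol at B3LYP-D3(BJ)/def2-TZVP and so changes by 0.1 kcal/mol. In this class, where 243 pairs of 139 reactions are counted, by size, reaction energies shift by 0.4 kcal/mol in the median and differences change by 0.3 kcal/mol; eight in ten differences change by no more than 0.6 kcal/mol; a lower member can be named at B3LYP-D3(BJ)/def2-SVP in 143 pairs: at B3LYP-D3(BJ)/def2-TZVP the same member is lower in 124, the other in none, and the call is too close in 19; this pair is one of the pairs counted for the class. On a further pair from this class, take the difference at B3LYP-D3(BJ)/def2-TZVP to be its value at B3LYP-D3(BJ)/def2-SVP: within 0.6 kcal/mol of that value eight times out of ten; of the 143 ranked pairs the ranking survives in 124; single reaction energies are shifted more, but less than twice as much: 0.4 kcal/mol against 0.3 kcal/mol in the median; the accuracy of either level is not what these counts test. The rule, applied to this pair, misses by 0.1 kcal/mol, within the 0.6 kcal/mol allowed; at B3LYP-D3(BJ)/def2-SVP as at B3LYP-D3(BJ)/def2-TZVP, the lower reaction energy belongs to the dimethylcarbamoyl member.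

How often such an estimate holds was counted on some computed cases of the class; for further cases it may hold less often.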